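`C[c:6]1[n:3][n:10][cH:9][n:4][n:1]1.CCC[CH:8]=[CH2:2]>>CCC[C@@H:8]1[C@:6]2(C)[N:3]=[N:10][C@@H:9]([N:4]=[N:1]2)[CH2:2]1`

`C[c:6]1[n:3][n:10][cH:9][n:4][n:1]1.[CH2:8]=[CH2:2]>>C[C@@:6]12[N:3]=[N:10][C@@H:9]([N:4]=[N:1]1)[CH2:2][CH2:8]2`

One class holds both reactions shown: taken from left to right as drawn, either one is a Diels-Alder reaction of an azine with an alkene or allene.

In the propyl member and the hydrogen member alike, the left-hand side holds the same ring partner: six ring atoms, C6, N3, N10, C9, N4 and N1, with a methyl group on C6 and a hydrogen atom on C9. The other partner on that side is an alkene with its double bond between C8 and C2. The right-hand side of each reaction is a single bicyclic molecule, in which the bridgeheads C6 and C9 are joined by three two-atom bridges: N3-N10, N1-N4 and C8-C2. For both members, the bonds C6-C8 and C9-C2 form. C8-C2 drops to a single bond. N1-N4 and N3-N10 each rise to a double bond, while C6-N1, C6-N3, N4-C9 and N10-C9 each drop to a single bond. The one group that is changed stands on C8: the propyl member carries a propyl group there, the hydrogen member a hydrogen atom. On the left-hand side, this group sits directly on an alkene carbon. On the right-hand side, it sits on the same atom, C8, now bonded to C6 and C2, and therefore still directly on an atom whose bonds change.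

At neither level is a structure relaxed again: reactants and products stand as optimised at B3LYP-D3(BJ)/def2-SVP; lower means further towards the negative; at 1.0 kcal/mol or less apart, two reaction energies are too close to call; both reaction energies are defined alike: the difference between the separate, relaxed molecules of the two sides, with the left-hand side subtracted; only the level changes; the reaction energies stay electronic and in the gas phase. The reaction energies at B3LYP/def2-SVP are -13.8 kcal/mol (the propyl member) and -18.1 kcal/mol (the hydrogen member); the two differ by 4.3 kcal/mol, with the hydrogen member the lower. At B3LYP-D3(BJ)/def2-SVP, -22.9 kcal/mol is computed as the reaction energy of the propyl member, -24.9 kcal/mol as that of the hydrogen member, so that the hydrogen member lies 2.0 kcal/mol lower. Subtracting the propyl member's reaction energy from the hydrogen member's gives the energy of a formal exchange: the hydrogen member's reaction forwards, the propyl member's backwards. The shifts from B3LYP/def2-SVP to B3LYP-D3(BJ)/def2-SVP are -9.1 kcal/mol (the propyl member) and -6.8 kcal/mol (the hydrogen member); the difference reads -4.3 kcal/mol at B3LYP/def2-SVP and -2.0 kcal/mol at B3LYP-D3(BJ)/def2-SVP and so changes by 2.3 kcal/mol. From 277 reactions of this class 319 pairs were formed and counted: signs aside, the median is 10.3 kcal/mol for a reaction energy's shift and 1.0 kcal/mol for a difference's change, and 2.0 kcal/mol bounds the change in eight pairs out of ten; of 261 pairs with a lower member at B3LYP/def2-SVP, that member is still the lower at B3LYP-D3(BJ)/def2-SVP in 209, the other one in 1, and the call is too close in 51; this pair was itself counted for the class. On a further pair from this class, carry the difference at B3LYP/def2-SVP over unchanged; eight times out of ten the difference at B3LYP-D3(BJ)/def2-SVP lies within 2.0 kcal/mol of that; of the 261 ranked pairs the ranking survives in 209; for a single reaction energy the median shift is 10.3 kcal/mol: at least twice a difference's 1.0 kcal/mol; the 2.0 kcal/mol reflects how the differences scatter, not how accurate either level is. The rule, applied to this pair, misses by 2.3 kcal/mol, outside the 2.0 kcal/mol allowed; and the hydrogen member keeps the lower reaction energy from B3LYP/def2-SVP to B3LYP-D3(BJ)/def2-SVP.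

How often such an estimate holds was counted on some computed cases of the class; for further cases it may hold less often.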